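Problem. An isourea that carries a hydroxyethyl group on oxygen rearranges within one molecule to a urea: `C/[N:7]=[C:6](\N)[O:5][C@H:9](C)O>>C[N:7]([C:6](N)=[O:5])[C@H:9](C)O`. How high is the barrier of this step, and what is its reaction energy? On the convention of the answer: the level is B3LYP-D3/TZVP in the gas phase and the energies are given in electronic energy, unless something else is named; a barrier is counted from the reactant as the data set optimised it on its own. The saddle point and the energies, at B3LYP-D3/TZVP, come from the RGD1 data set, which assigned the saddle point to this reaction with a trained classifier and reports no path followed from it at a DFT level; ours, on the data set's geometries, are the bond orders and charges, at B3LYP-D3(BJ)/def2-SVP. The data set lists this step in the opposite direction: the side told here as the reactant is the one that it lists as the product, and the barrier told here is counted from the data set's own energies of the saddle point and of that side.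

Solution. The structures are read before any number is called for. In the reactant `C/[N:7]=[C:6](\N)[O:5][C@H:9](C)O` the central carbon C6 bears three heteroatoms: the imine nitrogen N7 with its methyl group, an amino group, and the oxygen O5. O5 is bonded in turn to C9, a saturated carbon that carries a methyl group, a hydroxyl group and one hydrogen. In the product `C[C@H:9](O)[N:7](C)[C:6](N)=[O:5]` the same carbon C9, with the same three substituents, is bonded to N7. Two bonds to C9 therefore change: C9-O5 breaks and C9-N7 forms. Within the isourea unit the drawn double bond changes place as well: N7-C6 drops to a single bond, and C6-O5 rises to a double bond. The atoms C9, O5, C6 and N7 make up the reacting set, so the transition state is a ring of four atoms in which C9 stands between O5 and N7.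

The next question is what kind of transition state such a ring allows. The forecaster reasoned that a four-centre shift of a saturated carbon is costly in itself. It expected the hydroxyl group on C9 to spread out the positive charge that should develop on that carbon as its bond to O5 stretches. The forecaster pictured the isourea fragment as taking on the character of a urea anion, with the charge shared among its heteroatoms. It also reasoned that the urea should be the more stable isomer, and that this should pull the barrier below that of a bare alkyl shift. Both partial bonds to C9 were expected to be long, with the breaking bond to O5 somewhat shorter than the forming bond to N7.

The geometry of the saddle point comes next. On the breaking bond: the blind forecast of 2.05 Å for C9-O5 at the transition state came out 0.19 Å too short. On the forming bond: the forecast of 2.12 Å for C9-N7 came out 0.31 Å too short.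

How much bonding remains at these distances is a matter of bond orders and charges; by bond order is meant the Wiberg bond order in the IAO basis, by charge the IAO charge, at B3LYP-D3(BJ)/def2-SVP on the data set's geometries. The calculation gives a bond order of 0.24 for C9-O5 at the transition state and a bond order of 0.23 for C9-N7. On how far each has come: C9-O5 stands at 73% of its change in bond order, and C9-N7 stands at 23% of its change in bond order. At the transition state, C9-N7 is less advanced than C9-O5. The average over both is the measure of position: on average the two forming and breaking bonds stand at 48% of their change in bond order at the transition state, and the transition state is central. Inside the isourea unit the calculation finds a bond order of 1.47 for N7-C6 at the transition state and a bond order of 1.32 for C6-O5. The question of charge separation is answered by a charge of 0.29 e on C9, a charge of -0.47 e on N7 and a charge of -0.60 e on O5.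

With the transition state characterised, the energies can be taken up. For the step from isourea to urea the calculation gives a barrier in electronic energy at B3LYP-D3/TZVP in the gas phase (above the reactant as the data set optimised it on its own) that comes to 45.5 kcal/mol. On the height of the barrier: the blind forecast of 38.0 kcal/mol for the barrier in electronic energy at B3LYP-D3/TZVP in the gas phase (above the reactant as the data set optimised it on its own) came out 7.5 kcal/mol too low. For the balance between the two isomers the calculation gives a reaction energy of -13.5 kcal/mol in electronic energy at B3LYP-D3/TZVP in the gas phase (between the molecules of the two sides, each as the data set optimised it on its own). The way back, from the urea to the isourea, has a reverse barrier in electronic energy at B3LYP-D3/TZVP in the gas phase (above the product as the data set optimised it on its own) that comes to 59.0 kcal/mol.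

In short: a barrier of 45.5 kcal/mol in electronic energy at B3LYP-D3/TZVP in the gas phase (above the reactant as the data set optimised it on its own); a reaction energy of -13.5 kcal/mol in electronic energy at B3LYP-D3/TZVP in the gas phase (between the molecules of the two sides, each as the data set optimised it on its own).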